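Bonds to sort out in `O=[c:2]1[o:1][c:7](-c2cccc(-c3cccc(C(F)(F)F)c3)c2)[n:5][s:4]1>>O=[C:2]=[O:1].FC(F)(F)c1cccc(-c2cccc([C:7]#[N+:5][S-:4])c2)c1`: C7-O1 and S4-C2 break, and no new bond forms between atoms that were apart. C2-O1 rises to a double bond. C7-N5 ends as the triple bond of the drawn product. That is the whole list: two breaks and two changes of order.

Now the reactant, atom by atom. The ring is five-membered, and walking round it gives C2, O1, C7, N5, S4 and back to C2. C2 carries the exocyclic carbonyl oxygen, so this carbon is bound to two oxygens and to sulfur. C7 carries the aryl substituent: a benzene ring whose meta position holds a second benzene ring, which in turn has a trifluoromethyl group meta to the link. Nothing in that substituent bears a label, and it goes unchanged into the product.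

Break C7-O1 and S4-C2 and the ring falls into two fragments. One is C2 with O1 and the carbonyl oxygen, which is carbon dioxide, `O=[C:2]=[O:1]`. The other keeps C7, N5 and S4 as a chain, with the nitrogen-sulfur bond untouched and the aryl substituent still on C7: `FC(F)(F)c1cccc(-c2cccc([C:7]#[N+:5][S-:4])c2)c1`. As drawn, this second product has a formal positive charge on N5 and a formal negative charge on S4, while the reactant has no formal charges at all. S4 ends bound to N5 alone, where in the ring it had two neighbours. C2 ends with two double bonds to oxygen. One molecule goes in, two come out. How high is the saddle point between the ring and these two molecules?

Each number in a solvent rests on single points at the gas-phase geometries, in electronic energy at B3LYP-D3(BJ)/def2-SVP, and is set against the gas phase; the barrier is counted from the minimum at the reactant end of the path; up to 0.5 kcal/mol counts as about the same. The calculation gives this ring-splitting step a barrier of 33.9 kcal/mol in the gas phase. O1 stays bonded to C2 through the step, and C7 stays bonded to N5. The conductor-like model lowers the barrier by 1.2 kcal/mol in acetonitrile and lowers it by 0.6 kcal/mol in toluene. S4 parts from C2 and stays with N5. SMD lowers the barrier by 1.6 kcal/mol in acetonitrile and lowers it by 1.0 kcal/mol in toluene. The conductor-like model and SMD lie within 0.5 kcal/mol of each other in the barrier, for each solvent. The charges are IAO charges. The labelled atoms are the five ring atoms O1, C2, S4, N5 and C7 as drawn, and the bonds that change at them are C7-O1 and S4-C2, which break, and C7-N5 and C2-O1, which gain bond order. At the transition state the labelled atoms bear 0.21 e less charge, signs aside, than at the reactant end of the path. Take 100 steps computed alike whose labelled atoms bear over 0.10 e less charge, signs aside, at the transition state: acetonitrile in the conductor-like model lowers the barrier in 31 of them, leaves it about the same in 35 and raises it in 34; this step is among the 31 with the lower barrier; in SMD acetonitrile lowers this step's barrier. This step's gas-phase barrier is better taken from ωB97M-V/def2-TZVP, which on the same geometries gives 41.5 kcal/mol.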